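The groups on the reacting atoms are what I read off this drawing first: `c1ccc([C:2]#[N+:4][N-:7][C:1](c2ccoc2)=[CH2:8])cc1>>c1ccc([C:2]2=[N:4][N:7]=[C:1](c3ccoc3)[CH2:8]2)cc1`. C2 carries a phenyl ring. C1 carries a furan ring, joined through a ring carbon that is not next to the ring oxygen, and C1 holds a double bond to C8. C8 is a methylene end with two hydrogens and no other group. Between these two carbons stand the two nitrogens, N4 and N7. The reactant is an open chain of five atoms, running C2, N4, N7, C1, C8. C2 is bonded to N4 by a triple bond, N4 carries a formal positive charge, and N7 carries a formal negative charge and has a single bond to C1. The two ends of this chain meet, and C2-C8 forms. That is the one new bond between atoms that were apart. Along the chain, C1-C8 drops to a single bond, N7-C1 rises to a double bond, and C2-N4 drops to a double bond. The product is a five-membered ring of three carbons and two nitrogens, and it carries no formal charges. C8 now bears two ring carbons and its two hydrogens, and C2 and C1 each hold a double bond to a ring nitrogen.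

This reaction's class has a card (the numbers of one class's reactions, counted together), which rests on 34 reactions of our own computing; each is, as drawn, a 1,5-electrocyclisation of an N-vinyl nitrile imine; these reactions all start from an N-vinyl nitrile imine with phenyl on the nitrile carbon and a group on the vinyl carbon that bears nitrogen. A barrier counts from the minimum at the reactant end of the path; all energies are electronic, at ωB97M-V/def2-TZVP//B3LYP-D3(BJ)/def2-SVP in the gas phase. Half of the card's barriers lie under 13.3 kcal/mol, half over it; the middle eight tenths reach from 11.8 kcal/mol to 14.4 kcal/mol. The card's test on itself: each member is left out in turn and given the median of the others; the mean absolute error is 0.8 kcal/mol, and 91% of the estimates lie within two kcal/mol. Estimated from the other members alone, this reaction's barrier is 13.3 kcal/mol. Computed for this reaction itself, the barrier is 13.3 kcal/mol. The range of eight in ten of the card's barriers has this one inside it. Estimate and calculation agree to the tenth, where the card's mean error is 0.8 kcal/mol. At the saddle point, eight of ten of the card's reactions show C2-C8 at 2.39 Å to 2.45 Å; estimate 2.41 Å, calculation 2.42 Å.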